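`Fc1ccccc1/[N:3]=[CH:9]/[O:6][c:8]1ccccc1>>Fc1ccccc1[N:3]([CH:9]=[O:6])[c:8]1ccccc1`

`c1cc[c:8]([O:6]/[CH:9]=[N:3]/c2ccco2)cc1>>c1cc[c:8]([N:3](c2ccco2)[CH:9]=[O:6])cc1`

Taken from left to right as drawn, each of the two reactions is a Chapman rearrangement.

The single change between the two structures is the group on N3: a 2-fluorophenyl ring in the 2-fluorophenyl member, a 2-furyl ring in the 2-furyl member. The left-hand side of each reaction is one molecule in which C9 carries a hydrogen atom, a double bond to N3 and a single bond to O6, while O6 is bonded to C8, a carbon atom of an unsubstituted phenyl ring. The right-hand side is again one molecule, a formamide, in which N3 bears three substituents: the varied group, the phenyl ring through C8, and the formyl carbon C9, which carries O6. In both members, C8-N3 forms as a new bond and C8-O6 breaks. C9-N3 drops to a single bond, and O6-C9 rises to a double bond. The varied group is attached to N3 through a ring carbon on each side, and the bonds of N3 change, so the group sits directly on a reacting atom. On the left-hand side, C8 lies three bonds from N3 by way of C9 and O6. In the 2-fluorophenyl member the fluorine atom stands on the ring carbon next to the one bonded to N3; in the 2-furyl member the ring oxygen is itself bonded to the ring carbon that carries N3.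

Lower means more negative or less positive, and a lower member is named only where the two differ by more than 1.0 kcal/mol; the four numbers rest on the structures optimised at B3LYP-D3(BJ)/def2-SVP, on which the harmonic frequencies are computed at the same level; the level B3LYP-D3(BJ)/def2-SVP and the gas phase are common to the four reaction energies; one definition serves both members: right-hand side less left-hand side, taken between the reactant and the product, each at its lowest located minimum; each free energy is that of ideal gases at 1 atm and 298.15 K. In electronic energy the 2-fluorophenyl member shows a reaction energy of -17.3 kcal/mol, the 2-furyl member one of -14.2 kcal/mol, so that the 2-fluorophenyl member lies 3.1 kcal/mol lower. Taken in free energy, the reaction energy is -15.5 kcal/mol in the 2-fluorophenyl member's case and -13.2 kcal/mol in the 2-furyl member's, so that the 2-fluorophenyl member lies 2.3 kcal/mol lower. Subtracting the 2-fluorophenyl member's reaction energy from the 2-furyl member's gives the energy of a formal exchange: the 2-furyl member's reaction forwards, the 2-fluorophenyl member's backwards. The 2-fluorophenyl member's reaction energy shifts by +1.8 kcal/mol between electronic energy and free energy; the 2-furyl member's shifts by +1.0 kcal/mol: the difference goes from +3.1 kcal/mol to +2.3 kcal/mol, a change of 0.8 kcal/mol. In this class, where 178 pairs of 132 reactions are counted, the median shift of a reaction energy is 1.0 kcal/mol in size, the median change of a difference 0.5 kcal/mol; eight in ten differences change by 0.9 kcal/mol or less; a lower member is named in electronic energy in 67 pairs; in free energy that member stays lower in 55, gives way in none, and the call is too close in 12; this pair was itself counted for the class. For a pair of the class that was not counted, no correction is applied: the difference in electronic energy is taken over in free energy, and eight times out of ten that misses by 0.9 kcal/mol or less; the ranking is kept in 55 of 67 ranked pairs; a difference changes by 0.5 kcal/mol in the median, a reaction energy on its own shifts by 1.0 kcal/mol: at least twice as much; the 0.9 kcal/mol reflects how the differences scatter, not how accurate the harmonic treatment is. Carried over unchanged, this pair's difference would be off by 0.8 kcal/mol, within the 0.9 kcal/mol allowed; the 2-fluorophenyl member stays the lower member, in electronic energy and in free energy.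

How often such an estimate holds was counted on some computed cases of the class; for further cases it may hold less often.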